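`FC(F)(F)c1ccc([N:2]=[N+:3]=[N-:5])cc1.C=CC[CH:8]=[CH2:6]`

Two bonds have to be made, N2-C6 and N5-C8, and the drawing of the step holds no bond that is broken outright: `FC(F)(F)c1ccc([N:2]=[N+:3]=[N-:5])cc1.C=CC[CH:8]=[CH2:6]>>C=CC[C@H:8]1[N:5]=[N:3][N:2](c2ccc(C(F)(F)F)cc2)[CH2:6]1`.

The step drawn here, read from left to right, is a 1,3-dipolar cycloaddition of an azide to an alkene.

On the left stand two molecules. One is an aryl azide: a chain of three nitrogens, N2, N3 and N5, attached through N2 to a benzene ring that bears a trifluoromethyl group para to that nitrogen. As drawn, N3 carries a positive formal charge and the terminal N5 a negative one. The other molecule is a five-carbon diene, with two terminal double bonds joined through a single methylene group. The double bond that takes part lies between C6 and C8. C6 is a terminal carbon with two hydrogens; C8 has one hydrogen and carries the allyl chain.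

On the right stands one molecule, a triazoline, a five-membered ring of three nitrogens and two carbons. Its ring runs from N2 through N3, N5, C8 and C6 back to N2. N2-C6 forms at one end of the azide chain and N5-C8 closes the ring at the other. N2-N3 drops to a single bond, and C6-C8 drops to a single bond. The formal charges of the azide are gone from the product. N2 now has three single bonds, to the aryl ring, N3 and C6. C6 is a ring methylene group. C8 is a stereocentre, drawn as one configuration, with its hydrogen, the allyl chain, N5 and C6 around it.

The energies are electronic, in the gas phase; the two levels differ in how the energy is computed, not in the structures: the geometries are those of B3LYP-D3(BJ)/def2-SVP; by reaction energy is meant the difference between the separate, relaxed molecules of the two sides.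

For this step the calculation gives a reaction energy of -24.6 kcal/mol at B3LYP/def2-SVP and of -32.0 kcal/mol at B3LYP-D3(BJ)/def2-SVP: a shift of -7.4 kcal/mol.

For this class (636 counted steps), the same change of level shifts the reaction energy by -7.5 kcal/mol in the median, by -9.2 kcal/mol to -6.0 kcal/mol in eight of ten; among those counted, this step lies inside that span.

For a further step of this class, its reaction energy at B3LYP/def2-SVP less 7.5 kcal/mol stands for the one at B3LYP-D3(BJ)/def2-SVP; 1.7 kcal/mol is the margin, that span's farthest reach from its median; what the margin covers is the shift's spread among the counted steps, not the error of either level.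

Worked on this step, -24.6 kcal/mol less 7.5 kcal/mol makes -32.1 kcal/mol, where B3LYP-D3(BJ)/def2-SVP gives -32.0 kcal/mol, 0.1 kcal/mol away, inside the margin.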